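`C[N+:7]([B-:3](F)(F)[CH2:6][C:4](c1ccccc1)=[CH2:9])=[CH2:2]`

Notes to self, reading the drawing with the groups on the reacting atoms in view: a phenyl ring sits on C4, two fluorines sit on B3, and a methyl group sits on N7, all in `C[N+:7]([B-:3](F)(F)[CH2:6][C:4](c1ccccc1)=[CH2:9])=[CH2:2]>>C[N:7]([B:3](F)F)[CH2:2][CH2:9][C:4](c1ccccc1)=[CH2:6]`. The step drawn here, read from left to right, is a transfer of the allyl group from boron to the imine carbon within the adduct of an allylborane with an imine, over a ring of six, giving an aminoborane.

On the left stands one molecule, overall neutral, with two formal charges: minus on B3, plus on N7. A single bond joins B3 and N7. N7 carries a double bond to C2, a methylene end with two hydrogens. B3 also carries C6, a methylene carbon bonded to C4, and C4 carries a double bond to C9, the second methylene end of the drawing. On the right stands one molecule as well, free of formal charges, with a three-coordinate boron on N7. In its chain, C2 and C9 stand between N7 and C4, and C6 is a terminal methylene carbon.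

One bond is new on the product side: C9-C2 forms, joining the two methylene ends of the reactant. One bond is gone: C6-B3 breaks, and boron holds carbon on the left only. C9-C4 drops to a single bond, and C4-C6 rises to a double bond. N7-C2 drops to a single bond too. The new carbon-carbon bond is at C9, two bonds away from C6, so the allyl group is attached through the end that was remote from boron.

The geometries, the harmonic frequencies and the energies all come from one level, B3LYP-D3(BJ)/def2-SVP in the gas phase; the class is one in which one molecule becomes another; each reaction energy is the difference between the reactant and the product, each at its lowest located minimum: what the product side has, less what the reactant side has; 298.15 K, every species an ideal gas at 1 atm; the entropy term means minus the temperature times the entropy of the product side less that of the reactant side, so lost entropy shows as a plus. A correction of +2.1 kcal/mol leads from this step's reaction energy of -24.6 kcal/mol in electronic energy to -22.5 kcal/mol in free energy. The number of molecules stays the same, so translation and nearly all rotation carry over: the entropy term alone comes to +0.4 kcal/mol; beside the entropy term stands +1.7 kcal/mol of zero-point energy and thermal enthalpy. Class aside, over 17,607 computed steps in which one molecule becomes another, none larger than 26 non-hydrogen atoms, the median of the corrections is +0.1 kcal/mol and four in five fall between -1.6 kcal/mol and +3.1 kcal/mol; for a step whose class is not counted, that gives the rule by the count of molecules: the electronic reaction energy as it stands, margin 3.0 kcal/mol. In this class by itself 192 steps are counted: a median correction of +1.5 kcal/mol, with four in five from +0.5 kcal/mol to +2.6 kcal/mol; this step lies inside that range. The reaction energy in free energy of a further step of this class is estimated as its electronic reaction energy plus 1.5 kcal/mol, the margin being 1.1 kcal/mol, that range's farthest reach from its median, which covers at least four in five of the counted steps; what the margin covers is the correction's spread, not the error of a reaction energy; 1.1 kcal/mol on a median correction of 1.5 kcal/mol: more than half: what the class adds for a further step is the direction of the correction more than a number. Worked on this step, the rule by the count of molecules keeps -24.6 kcal/mol; the calculation has -22.5 kcal/mol; the two lie 2.1 kcal/mol apart, inside the count's margin of 3.0 kcal/mol. By the class's rule the estimate is -24.6 kcal/mol plus 1.5 kcal/mol, or -23.1 kcal/mol: a gap of 0.6 kcal/mol to the computed -22.5 kcal/mol, inside that rule's margin of 1.1 kcal/mol; on this step the class's rule is the closer of the two.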